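On the left of `CCC/[C:7](=[CH:6]/[CH-:1][N+:2](C)=[CH2:9])[CH3:8]>>CCC[C:7](/[CH:6]=[CH:1]\[N:2](C)[CH3:9])=[CH2:8]`, C7 is double-bonded to C6 and carries two further carbon groups: a propyl chain and the methyl carbon C8, which holds H8. C6 is bonded to C1, and C1 bears the formal negative charge. Next to C1 stands N2, with the formal positive charge, a methyl group of its own and a double bond to the methylene carbon C9. The atoms C8, C7, C6, C1, N2 and C9 make up one open chain, with C8 and C9 at its two ends.

As drawn, from left to right, this step is a [1,6] shift of hydrogen from a methyl group, cis to the dipole on the far carbon of the vinyl group, to the methylene end of a vinyl azomethine ylide, giving an N-methyl-1-aminodiene. On the right of the arrow, the former H8 stands on C9: H8-C9 forms and H8-C8 breaks. C8-C7 rises to a double bond, C7-C6 drops to a single bond, C6-C1 rises to a double bond, and N2-C9 drops to a single bond. Both formal charges are gone from the product, where N2 carries two methyl groups and C8 is a terminal methylene carbon.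

The saddle point of this shift and the minima on both sides were optimised at B3LYP-D3(BJ)/def2-SVP in the gas phase. Three further levels stand beside that one, each a single point on those same structures: B3LYP-D3(BJ)/6-31G(d), B3LYP-D3(BJ)/def2-TZVP and ωB97X-D/def2-TZVP. How high is the barrier to moving H8 from C8 to C9? How far does its value differ from one level to the next, and how much energy separates the two ends of the step?

What follows is electronic energy at B3LYP-D3(BJ)/def2-SVP in the gas phase, with each barrier counted from the reactant at its lowest located minimum, wherever nothing else is named. Take now the two levels whose names differ from that of the geometry's level in the basis set alone. Going from B3LYP-D3(BJ)/def2-SVP to B3LYP-D3(BJ)/6-31G(d)//B3LYP-D3(BJ)/def2-SVP, in electronic energy in the gas phase, moves the barrier, counted from the reactant at its lowest located minimum, by 0.1 kcal/mol: the two values count as about the same. Going from B3LYP-D3(BJ)/def2-SVP to B3LYP-D3(BJ)/def2-TZVP//B3LYP-D3(BJ)/def2-SVP, in electronic energy in the gas phase, raises the barrier, counted from the reactant at its lowest located minimum, by 2.4 kcal/mol. The remaining level differs in both parts of its name. Going from B3LYP-D3(BJ)/def2-SVP to ωB97X-D/def2-TZVP//B3LYP-D3(BJ)/def2-SVP, in electronic energy in the gas phase, raises the barrier, counted from the reactant at its lowest located minimum, by 1.8 kcal/mol.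

Now the values themselves, in the same order of levels. The passage of H8 from C8 to C9 costs a 7.0 kcal/mol barrier in electronic energy above the reactant at its lowest located minimum at B3LYP-D3(BJ)/def2-SVP in the gas phase. The same saddle point carries a 6.9 kcal/mol barrier in electronic energy above the reactant at its lowest located minimum at B3LYP-D3(BJ)/6-31G(d)//B3LYP-D3(BJ)/def2-SVP in the gas phase. With the next basis set, the shift of H8 comes with a 9.4 kcal/mol barrier in electronic energy above the reactant at its lowest located minimum at B3LYP-D3(BJ)/def2-TZVP//B3LYP-D3(BJ)/def2-SVP in the gas phase. The remaining level assigns the shift an 8.8 kcal/mol barrier in electronic energy above the reactant at its lowest located minimum at ωB97X-D/def2-TZVP//B3LYP-D3(BJ)/def2-SVP in the gas phase.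

What separates the two ends of the step? The path from `C=[N+](C)[CH-]/C=C(\C)CCC` to `C=C(/C=C\N(C)C)CCC` has a reaction energy that comes to -19.1 kcal/mol in electronic energy between the reactant and the product, each at its lowest located minimum at B3LYP-D3(BJ)/def2-SVP in the gas phase. The same two structures give a reaction energy that comes to -20.5 kcal/mol in electronic energy between the reactant and the product, each at its lowest located minimum at B3LYP-D3(BJ)/6-31G(d)//B3LYP-D3(BJ)/def2-SVP in the gas phase. With the next basis set, the pair shows a reaction energy that comes to -18.1 kcal/mol in electronic energy between the reactant and the product, each at its lowest located minimum at B3LYP-D3(BJ)/def2-TZVP//B3LYP-D3(BJ)/def2-SVP in the gas phase. The remaining level assigns the pair a reaction energy that comes to -22.2 kcal/mol in electronic energy between the reactant and the product, each at its lowest located minimum at ωB97X-D/def2-TZVP//B3LYP-D3(BJ)/def2-SVP in the gas phase.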